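Read as drawn, the diene `[CH2:6]=[C:8]1CC[C:4]1=[CH2:3]` carries two methylene ends, C3 and C6, each doubly bonded to a carbon of a four-membered ring; these inner carbons, C4 and C8, are neighbours in that ring. In `[CH2:7]=[CH:5]C(=O)C(F)(F)F` the vinyl carbon C5 bears a ketone carbonyl, whose other side holds a trifluoromethyl group, and C7 is an unsubstituted methylene end. C6-C7 forms and C3-C5 forms, giving `O=C([C@@H:5]1[CH2:7][CH2:6][C:8]2=[C:4](CC2)[CH2:3]1)C(F)(F)F`. C8-C4 rises to a double bond, while C3-C4, C6-C8 and C5-C7 drop to single bonds. The transition state treated is the exo one, with the ketone carbonyl s-cis to the C5-C7 double bond and the reacting atoms lying in a ring of six.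

The forecaster reasoned that the small ring locks the diene in the shape needed for reaction, so that no conformational price should be paid. It reasoned that the carbonyl and the trifluoromethyl group pull electron density out of the C5-C7 double bond, which should ease the interaction with the diene. The forecaster expected an easy climb on these two counts. For the reaction energy, the forecaster argued that two pi bonds would be traded for two sigma bonds. It thought that removing two exocyclic double bonds from a small ring should add to the energy released.

A convention comes before any value: energies are given in electronic energy at ωB97M-V/def2-TZVP//B3LYP-D3(BJ)/def2-SVP in the gas phase, unless something else is named, and a barrier is counted from the separated molecules. The saddle point has a barrier in electronic energy above the separated molecules at ωB97M-V/def2-TZVP//B3LYP-D3(BJ)/def2-SVP in the gas phase that comes to 13.5 kcal/mol. On this height, the blind forecast of 14.0 kcal/mol for the barrier in electronic energy above the separated molecules at ωB97M-V/def2-TZVP//B3LYP-D3(BJ)/def2-SVP in the gas phase was 0.5 kcal/mol too high, which counts as a hit. For the balance between the two sides of the equation, the blind forecast of -41.0 kcal/mol for the reaction energy in electronic energy between the separate, relaxed molecules of the two sides at ωB97M-V/def2-TZVP//B3LYP-D3(BJ)/def2-SVP in the gas phase was 4.2 kcal/mol too high.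

The same saddle point can be quoted in other kinds of energy. As a first correction, going from electronic energy to electronic energy with zero-point energy at B3LYP-D3(BJ)/def2-SVP in the gas phase raises the barrier, counted from the separated molecules, by 1.9 kcal/mol. The enthalpy of activation is the difference in enthalpy between the transition state and the reactants, that is, the electronic energy with zero-point and thermal contributions included. In the present case, going from electronic energy to enthalpy at B3LYP-D3(BJ)/def2-SVP in the gas phase raises the barrier, counted from the separated molecules, by 1.1 kcal/mol. The next quantity is a barrier in free energy (harmonic, 1 atm) above the separated molecules at ωB97M-V/def2-TZVP//B3LYP-D3(BJ)/def2-SVP in the gas phase that comes to 28.3 kcal/mol. With the low modes treated differently, one obtains a barrier in free energy (low modes after Grimme, 1 atm) above the separated molecules at ωB97M-V/def2-TZVP//B3LYP-D3(BJ)/def2-SVP in the gas phase that comes to 28.9 kcal/mol. A change of standard state in the harmonic treatment yields a barrier in free energy (harmonic, 1 M) above the separated molecules at ωB97M-V/def2-TZVP//B3LYP-D3(BJ)/def2-SVP in the gas phase that comes to 26.4 kcal/mol.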